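A: The forecaster had the two drawn structures, the list of bonds that change, the method and the medium. It had no energy, no length and no bond order. The open chain is `N#Cc1cccc(/[CH:7]=[CH:8]/[CH:4]=[CH:6]\[CH:1]=[CH2:5])c1` and the ring is `N#Cc1cccc([C@H:7]2[CH2:5][CH:1]=[CH:6][CH:4]=[CH:8]2)c1`.

B: What can be read off the drawing alone?

A: C5 is the free methylene end of the chain, and C7 is the other end, the carbon that bears the cyanophenyl ring. C5-C7 forms, so a six-membered ring closes. In the drawing C5-C1 drops to a single bond, and C6-C4 and C8-C7 do likewise. C1-C6 rises to a double bond, and so does C4-C8.

B: And what did the forecaster make of that?

A: The forecaster pictured one pericyclic ring closure of the triene, with no charge separation along the way. It thought the cyano group would be close to a spectator. The forecaster reasoned that the cis central double bond would let the chain coil up without isomerization, and that the lost rotational freedom would add to the free energy barrier. With the aryl group on the terminus it expected a barrier of the usual kind for such closures.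

B: The geometry at the top?

A: The forecaster reasoned that the new bond would still be long there, since the top should be reached before that bond is made. Overall it expected a geometry midway between the open chain and the ring.

B: Then to the computed path. How many stages?

A: On that, the path has a single stage. The saddle point carries a single imaginary frequency of 490i cm-1.

B: How far apart are the two ends there?

A: The optimised structure has C5-C7 at 2.28 Å at the transition state, against C5-C7 at 1.54 Å at the product end of the path. The blind forecast of 2.20 Å for C5-C7 at the transition state is 0.08 Å shorter than the calculated value and counts as a hit.

B: Before bond orders, say what you mean by them.

A: A convention: by bond order is meant the Wiberg bond order in the IAO basis, by charge the IAO charge, at B3LYP-D3(BJ)/def2-SVP. The new bond appears as C5-C7 with a bond order of 0.40 at the transition state. Along the chain the calculation finds C5-C1 with a bond order of 1.47, C6-C4 with a bond order of 1.39 and C8-C7 with a bond order of 1.38. The two links that are drawn single in the open chain show C1-C6 with a bond order of 1.44 and C4-C8 with a bond order of 1.48.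

B: Do the termini take up charge?

A: The methylene end is C5 with a charge of -0.28 e at the reactant end of the path and C5 with a charge of -0.27 e at the transition state. The aryl-bearing end is C7 with a charge of -0.13 e at the reactant end of the path and C7 with a charge of -0.13 e at the transition state.

B: How far along is the new bond, then?

A: In terms of progress, C5-C7 has made 39% of its change in bond order. As to where the saddle point lies on the path, the blind forecast that the transition state would be central does not hold: the transition state is early.

B: Now energies. Which convention?

A: This one: unless something else is named, an energy here is a free energy (harmonic, 1 atm) at ωB97M-V/def2-TZVP on geometries from B3LYP-D3(BJ)/def2-SVP in the gas phase, and a barrier is counted from the minimum at the reactant end of the path. From end to end the closure has a reaction energy of -19.9 kcal/mol in free energy (harmonic, 1 atm) between the minima at the two ends of the path at ωB97M-V/def2-TZVP//B3LYP-D3(BJ)/def2-SVP in the gas phase.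

B: And how high is the climb?

A: The closure faces a 23.0 kcal/mol barrier in free energy (harmonic, 1 atm) above the minimum at the reactant end of the path at ωB97M-V/def2-TZVP//B3LYP-D3(BJ)/def2-SVP in the gas phase. Set beside that number, the blind forecast of 30.0 kcal/mol for the barrier in free energy (harmonic, 1 atm) above the minimum at the reactant end of the path at ωB97M-V/def2-TZVP//B3LYP-D3(BJ)/def2-SVP in the gas phase lies 7.0 kcal/mol over the calculated value.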